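How high is the barrier for this step, and what does its transition state look like: `Cc1csc([C:5](=O)/[CH:3]=[CH:8]/c2ccc(N3CCCCC3)cc2)c1.OCC[S-:9]>>Cc1csc(/[C:5]([O-])=[CH:3]\[C@@H:8](c2ccc(N3CCCCC3)cc2)[S:9]CCO)c1`?

The forecaster thought that the sulfur anion S9 would attack C8 and push charge through C3 onto the carbonyl oxygen on C5. The forecaster was given the drawings, the changing bonds, the method and what was asked, but no number.

The reaction is a conjugate addition of a thiolate to an unsaturated carbonyl compound.

Let us read the drawing with care. In the substrate, C3 and C8 are joined by a double bond, C5 bears the carbonyl oxygen and the methylthiophene ring, and C8 bears the aryl ring with the piperidine ring on it. In the hydroxyethanethiolate, S9 carries the negative charge at one end of a two-carbon chain, and a hydroxyl group sits at the other end. In the product, C8 bears S9, the aryl ring and a hydrogen, and the negative charge is drawn on the oxygen at C5. C8-S9 forms, C3-C8 and the carbonyl bond at C5 turn into single bonds and C5-C3 becomes double.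

Now back to the reasoning from the structures. The forecaster argued that a soft and polarisable thiolate would need little reorganisation. It reasoned that the piperidine nitrogen would push electron density through the aryl ring into the unsaturated carbonyl unit and make C8 less electrophilic. The forecaster reasoned that this conjugation would be lost once C8 turned tetrahedral. It concluded that such a deactivated acceptor should rule out a nearly barrierless addition. The forecaster reasoned that sulfur's large radius and the long range of such attacks would keep the forming C8-S9 bond much longer at the saddle point than a finished single bond.

Now let us turn to the calculation.

The source of coordinates and energies is the neural network potential OrbMol v2. The potential aims to copy ωB97M-V with def2-TZVPD. Energies and geometries both carry a correction from a small network taught on similar steps at the potential's target DFT level.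

Numbers mean gas-phase electronic energy, measured from the complex of both partners.

Take the height of the step before anything else. The calculation gives the step an activation barrier of 10.2 kcal/mol. The blind forecast of 10.5 kcal/mol for the barrier was 0.3 kcal/mol too high. Only one starting conformer and arrangement of the partners was followed.

Next comes an 8.6 kcal/mol reaction energy, between the two end minima.

Now look inside the saddle point. The charges and the Wiberg bond orders stem from GFN2-xTB. There the new bond to sulfur shows a C8-S9 bond order of 0.43 at the saddle point, beside a C3-C8 bond order of 1.40 and a C5-C3 bond order of 1.26.

One distance remains for us to examine. For the new bond, the optimised structures have C8-S9 of length 1.96 Å at the product end and C8-S9 at 2.31 Å at the saddle. The guess of 2.38 Å for C8-S9 ended up 0.07 Å too long. Not drawn is a hydrogen bond at all three points, from a hydroxyl hydrogen to S9. One barrier of the step, forward or back, lies near the method's error. The saddle point lies below the separated partners.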